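Two bonds have to be made in `O=c1o[cH:2][cH:4][cH:6][cH:8]1.CC[C:5](C(=O)OC)=[CH2:3]>>CC[C@@:5]1(C(=O)OC)[C@H:2]2OC(=O)[C@H:8]([CH:6]=[CH:4]2)[CH2:3]1`, C8-C3 and C2-C5, and the breaking side of the ledger is empty: every connection of the two starting molecules remains in the product. As drawn, from left to right, this step is a Diels-Alder reaction of a 2-pyrone with an alkene.

The pyrone `O=c1o[cH:2][cH:4][cH:6][cH:8]1` is a six-membered ring of five carbons and one oxygen. Its unlabelled carbonyl carbon lies between the ring oxygen and C8. The four labelled carbons run from C2, which is attached to the ring oxygen, through C4 and C6 to C8. Each of the four carries one hydrogen and no other substituent. The alkene `CC[C:5](C(=O)OC)=[CH2:3]` has two different ends. C3 is a methylene end with two hydrogens. C5 carries an ethyl group and a methyl ester group, whose carbonyl carbon is attached directly to C5.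

The pairing of the ends is specific. The methylene end C3 joins C8, the carbon next to the ring carbonyl, and the substituted end C5 joins C2, the carbon next to the ring oxygen. In the product `CC[C@:5]1(C(=O)OC)[CH2:3][C@H:8]2[CH:6]=[CH:4][C@@H:2]1OC2=O`, C2 and C8 are bridgeheads, each still bearing its hydrogen. Three two-atom bridges link them: the ring oxygen with the carbonyl carbon, then C4 with C6, then C5 with C3. Each pair of bridges makes a six-membered ring. C5 is now a quaternary carbon, bonded to C2, C3, the ethyl group and the ester group, and it stands directly next to the bridgehead that carries the ring oxygen. C3 is a ring methylene between C5 and C8. C3-C5 drops to a single bond. C8-C6 and C4-C2 drop to single bonds, and C6-C4 rises to a double bond. How far the two new bonds have come at the saddle point is a question for the path traced from that point down to both ends.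

How far a bond has come means the share that it has made of its change in Wiberg bond order between the path's two ends; energies are electronic, at B3LYP-D3(BJ)/def2-SVP, in the gas phase, counted from the complex of the two partners. 20.7 kcal/mol up to the saddle point, -16.2 kcal/mol from end to end of the path. The saddle point has C8-C3 at 2.09 Å (bond order 0.46) and C2-C5 at 2.28 Å (bond order 0.33). There the two forming bonds have come 41% of their way on the mean; in its class, 181 steps computed alike, the median is 40% and eight of ten lie between 37% and 43%: this step lies inside that span. Of these steps the half with a reaction energy of -14.4 kcal/mol or under has its saddle points at a median of 40%, the other half at 41%: within a point of each other: in this class the two halves do not part; this step is of the more downhill half. Three classes, computed alike and ordered by their median reaction energies, each with that median and, behind it, the median of how far the bonds have come at its saddle points: 35 steps of the kind a 1,3-dipolar cycloaddition of a nitrile ylide to an imine: -56.2 kcal/mol, 26%; this step's own class, 181 steps: -14.4 kcal/mol, 40%; 648 steps of the kind a [1,5]-sigmatropic hydrogen shift: -1.4 kcal/mol, 49%. A next step of this step's class has 3 points to allow for around the class's median: eight of ten or more of its steps keep within that. On the same geometries the more reliable ωB97M-V/def2-TZVP gives this step a reaction energy of -23.9 kcal/mol. At ωB97M-V/def2-TZVP the median reaction energy for this step's class would be about -21 kcal/mol in place of -14.4 kcal/mol.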